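Student: How close can somebody come to the transition state of this hydrogen shift who has only the drawn structures to go on?

Let us begin with what the forecaster could see. It had the reactant `C=[N:4]C(C)=[CH2:5]` and the product `[H]/[C-:5]=C(\C)[NH+:4]=C`, the two bonds that change, and the method and medium that were to be used. It saw no energy, no length and no bond order of the calculation. The drawings say this much to anyone. H5 starts on the terminal vinylic carbon C5. N4 is joined to the methyl-bearing carbon, and that carbon is joined to C5. In the step, C5-H5 breaks and N4-H5 forms. The product is drawn with a negative formal charge on C5 and a positive one on N4, while the reactant carries no formal charges.

From there the forecaster reasoned as follows. It pictured H5 passing through a tight ring made of C5, the methyl-bearing carbon, N4 and the moving hydrogen. It reasoned that such a ring would give poor overlap for the transfer, so the barrier should be very high. The forecaster thought the product would add to the difficulty. It argued that the anionic carbon would be a poor, localized anion, and that no solvent would be there to support the separated charges. The product was therefore expected to lie high above the neutral reactant. The forecaster concluded that the transition state should look like the product. H5 was expected to be mostly transferred, with the bond to nitrogen near its final length and the bond to carbon stretched well past its normal value.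

Now to the calculation, geometry first. At the start, the optimised structure has C5-H5 measuring 1.09 Å at the reactant end of the path. At the saddle point the breaking bond appears as C5-H5 measuring 1.61 Å at the transition state. On that distance, the forecast of 1.48 Å for C5-H5 is 0.13 Å shorter than the calculated value and counts as a hit. The bond to nitrogen comes next, and the computed saddle point has N4-H5 measuring 1.20 Å. The forecast of 1.28 Å for N4-H5 is 0.08 Å longer than the calculated value and counts as a hit. For reference, the path ends with N4-H5 measuring 1.03 Å at the product end of the path.

How far have the two bonds come at that point? A convention is needed here: the charges are IAO charges and the bond orders are of Wiberg's kind, in the IAO basis, at B3LYP-D3(BJ)/def2-SVP. The saddle point shows an N4-H5 bond order of 0.54 at the transition state and a C5-H5 bond order of 0.34. Counted as progress, N4-H5 has made 66% of its change in bond order, and C5-H5 has made 69% of its change in bond order. As to where the saddle point lies on the path, the blind forecast that the transition state would be late holds: the transition state is late.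

The energies remain, and they too need a convention: unless something else is named, an energy here is an electronic energy at ωB97M-V/def2-TZVP on geometries from B3LYP-D3(BJ)/def2-SVP in the gas phase, and a barrier is counted from the minimum at the reactant end of the path. Between its two ends, the path has a reaction energy in electronic energy between the minima at the two ends of the path at ωB97M-V/def2-TZVP//B3LYP-D3(BJ)/def2-SVP in the gas phase that comes to 60.7 kcal/mol. The climb to the saddle point comes out as a 68.3 kcal/mol barrier in electronic energy above the minimum at the reactant end of the path at ωB97M-V/def2-TZVP//B3LYP-D3(BJ)/def2-SVP in the gas phase. Concerning that height, the blind forecast of 78.0 kcal/mol for the barrier in electronic energy above the minimum at the reactant end of the path at ωB97M-V/def2-TZVP//B3LYP-D3(BJ)/def2-SVP in the gas phase lies 9.7 kcal/mol over the calculated value.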